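The bonds to be made and broken are read from the labels of the reaction as drawn, `COC(=O)[CH:5]=[N+:6]=[N-:4].COC[CH:1]=[CH2:7]>>COC[C@H:1]1[N:4]=[N:6][C@H:5](C(=O)OC)[CH2:7]1`. The step drawn here, read from left to right, is a 1,3-dipolar cycloaddition of a diazo compound to an alkene. Two bonds form, C5-C7 and N4-C1, and each joins one molecule to the other. Neither molecule loses an atom. C5-N6 drops to a single bond and C7-C1 drops to a single bond, while N6-N4 is drawn as a double bond on both sides of the arrow. The diazo compound is methyl diazoacetate, a chain of C5, N6 and N4, with a formal positive charge on N6 and a formal negative charge on N4, the end of the chain. C5 carries one hydrogen and the methyl ester group, whose carbonyl carbon is bonded directly to it. The alkene is allyl methyl ether. Its double bond runs between C1 and C7: C7 is a methylene end with two hydrogens, and C1 carries one hydrogen and the methoxymethyl group, in which a methylene links C1 to the ether oxygen. As drawn, the pairing of the ends is this: C5, with the ester group, bonds to the methylene end C7, and N4 bonds to C1, the carbon with the methoxymethyl group. The new ring has five members, C1, N4, N6, C5 and C7, with two neighbouring nitrogen atoms and no formal charge. The ester group on C5 and the methoxymethyl group on C1 stand on the two ring carbons bonded to nitrogen, and both of these carbons are stereocentres as drawn. On geometries from B3LYP-D3(BJ)/def2-SVP throughout: electronic energies in the gas phase, with barriers from the separated molecules. Between B3LYP/def2-SVP and B3LYP-D3(BJ)/def2-SVP this step's barrier moves by -7.2 kcal/mol: from 20.7 kcal/mol to 13.5 kcal/mol. Among the 639 steps of its class computed alike the median move is -8.4 kcal/mol; between -10.2 kcal/mol and -6.8 kcal/mol lie eight of ten: this step lies inside that span. A next step of this class computed alike: its barrier at B3LYP/def2-SVP plus the class's median, give or take 1.8 kcal/mol, is what to expect at B3LYP-D3(BJ)/def2-SVP: it held in eight of ten or more of these steps. For this step too the sum came within the allowance: 12.3 kcal/mol, 1.2 kcal/mol from its barrier at B3LYP-D3(BJ)/def2-SVP; taken as it is, the barrier at B3LYP/def2-SVP misses that at B3LYP-D3(BJ)/def2-SVP by 7.2 kcal/mol; this step is itself among the 639 steps counted.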